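How high is the climb from this open chain to its closed ring? Start with the reaction as drawn: `CO[C:5](=[O:9])[N-:4][N+:3]#[C:7]c1ccoc1>>CO[c:5]1[o:9][c:7](-c2ccoc2)[n:3][n:4]1`. As drawn, from left to right, this step is a ring closure of an N-acyl nitrile imine to a 1,3,4-oxadiazole. The ring closes through the carbonyl oxygen of the alkoxycarbonyl group on nitrogen, not through that group's alkoxy oxygen.

What do you see on the left? The carbonyl carbon C5 carries a methoxy group and the oxygen O9, and it is joined to the negatively charged N4. N4 is joined to the positively charged N3, and N3 is triple-bonded to C7, which carries a furan ring. The drawn product holds a five-membered ring.

What has to change? One new bond is drawn: C7-O9 forms. Around it, C5-O9 drops to a single bond and N4-C5 gains double-bond character. And what of C7-N3, drawn triple on the left, as it drops to a double bond? We will ask the calculation.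

Before we go on: bond orders are Wiberg bond orders in the IAO basis and charges are IAO charges, at B3LYP-D3(BJ)/def2-SVP.

Now go to the saddle point. How far apart are the two atoms that have to bond? The optimised structure has C7-O9 measuring 2.21 Å at the transition state, set against C7-O9 measuring 1.38 Å at the product end of the path. How far has the new bond come? You find a bond order of 0.23 for C7-O9 at the transition state. C7-O9 stands at 20% of its change in bond order. And the neighbouring bonds? The calculation gives a bond order of 1.19 for N4-C5, a bond order of 2.14 for C7-N3 and a bond order of 1.56 for C5-O9. So where between the two ends do we stand? The transition state is early. Is there any halt on the way? The path has a single stage.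

Which way does charge move between the two atoms that meet? The chain has C7 with a charge of 0.08 e at the reactant end of the path and O9 with a charge of -0.49 e. Next come C7 with a charge of 0.17 e at the transition state and O9 with a charge of -0.47 e.

Now for our opening question. Read every energy as free energy (harmonic, 1 M) at ωB97M-V/def2-TZVP on geometries from B3LYP-D3(BJ)/def2-SVP in the gas phase unless the sentence names something else, and every barrier as measured from the minimum at the reactant end of the path. This step faces a barrier above the minimum at the reactant end of the path, in free energy (harmonic, 1 M) at ωB97M-V/def2-TZVP//B3LYP-D3(BJ)/def2-SVP in the gas phase that comes to 7.1 kcal/mol. And where does it end? It ends with a -29.7 kcal/mol reaction energy between the minima at the two ends of the path, in free energy (harmonic, 1 M) at ωB97M-V/def2-TZVP//B3LYP-D3(BJ)/def2-SVP in the gas phase.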